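The bonds to be made and broken are read off the labelled reaction `COC(=O)[N-:7]/[N+:5](C)=[N:4]/C.Br[C:9]#[CH:8]>>COC(=O)[N:7]1[N:5](C)[N:4](C)[CH:8]=[C:9]1Br`. As drawn, from left to right, this step is a 1,3-dipolar cycloaddition of an azimine to an alkyne. Two molecules stand on the left. The azimine is an open chain of three nitrogens, N7, N5 and N4, with a formal negative charge on N7, a formal positive charge on N5, and N4-N5 drawn as a double bond. The alkyne is bromoacetylene, whose triple bond C8-C9 has a hydrogen on C8 and a bromine on C9. One molecule stands on the right, a five-membered ring of those three nitrogens and those two carbons. Two bonds form: N4-C8 joins the methyl-bearing end nitrogen to the hydrogen-bearing alkyne carbon, and N7-C9 joins the nitrogen carrying the methoxycarbonyl group to the carbon carrying the bromine. No drawn bond breaks outright. N4-N5 drops to a single bond, and C8-C9 drops to a double bond, now inside the ring. The formal charges on N7 and N5 are gone in the product, where all three ring nitrogens are neutral. The methoxycarbonyl group on N7 and the bromine on C9 now stand on neighbouring ring atoms, and the methyl groups on N4 and N5 do as well. The level is B3LYP-D3(BJ)/def2-SVP in the gas phase, for geometries and harmonic frequencies too; the two reaction energies told here are taken between the separate, relaxed molecules of the two sides, as the product side's energy less the reactant side's; throughout this class two molecules become one; 298.15 K, every species an ideal gas at 1 atm. The correction of this step is +15.9 kcal/mol: its reaction energy is -65.1 kcal/mol in electronic energy and -49.2 kcal/mol in free energy. The entropy term alone comes to +13.2 kcal/mol: the product is one molecule where two moved and turned freely, and that motion is now vibration; the remaining +2.7 kcal/mol of the correction comes from zero-point energy and thermal enthalpy. For the 22,021 computed steps of whatever class in which two molecules become one, the largest with 28 non-hydrogen atoms, the correction has a median of +18.1 kcal/mol, and four in five lie between +16.1 kcal/mol and +19.7 kcal/mol; without a class to go by, the estimate is the electronic reaction energy plus 18.1 kcal/mol, give or take 2.0 kcal/mol. That count is mostly of cycloadditions, though, and a whole class of any kind can lie outside its margin, often at about 15 kcal/mol. +17.3 kcal/mol is the median correction of 413 counted steps of this one class; four in five of them lie from +15.5 kcal/mol to +18.9 kcal/mol; this step lies inside that range. The reaction energy in free energy of a further step of this class is estimated by its electronic reaction energy plus 17.3 kcal/mol, the margin being 1.8 kcal/mol, that range's farthest reach from its median; it is the correction's spread that the margin measures: how accurate the reaction energy is at this level is another matter. On this step the coarser rule gives -47.0 kcal/mol against -49.2 kcal/mol computed: 2.2 kcal/mol apart, outside the coarser rule's margin of 2.0 kcal/mol. The class's rule, worked likewise: -65.1 kcal/mol plus 17.3 kcal/mol gives -47.8 kcal/mol, 1.4 kcal/mol from the computed -49.2 kcal/mol, inside the class's margin of 1.8 kcal/mol; on this step the class's rule is the closer of the two.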